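`FC(F)(F)[C:2]#[N+:8][O-:4].CC[C:9](C(F)F)=[O:1]`

Which bonds change when this nitrile oxide adds to this ketone, and where does its barrier stand?

Two bonds have to be made, C2-O1 and O4-C9, and the reaction as drawn is `FC(F)(F)[C:2]#[N+:8][O-:4].CC[C:9](C(F)F)=[O:1]>>CC[C@@:9]1(C(F)F)[O:4][N:8]=[C:2](C(F)(F)F)[O:1]1`. The step drawn here, read from left to right, is a 1,3-dipolar cycloaddition of a nitrile oxide to a carbonyl group. The nitrile oxide `[O-:4][N+:8]#[C:2]C(F)(F)F` carries a trifluoromethyl group on C2, which is joined by a triple bond to N8; N8 holds the positive formal charge and O4, bound to it, holds the negative one. The partner `CC[C:9](=[O:1])C(F)F` is a ketone: its carbonyl carbon C9 bears an ethyl group and a difluoromethyl group and is double-bonded to O1. As the new bonds form, C2-N8 drops to a double bond and O1-C9 drops to a single bond. The product `CC[C@@:9]1(C(F)F)[O:4][N:8]=[C:2](C(F)(F)F)[O:1]1` is neutral at every atom and contains a new five-membered ring of C9, O4, N8, C2 and O1, in which C9 now bears two ring oxygens beside its ethyl and difluoromethyl groups.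

Both barriers are electronic energies in the gas phase, counted from the separated molecules, on geometries from B3LYP-D3(BJ)/def2-SVP. From B3LYP/def2-SVP to B3LYP-D3(BJ)/def2-SVP this step's barrier goes from 16.9 kcal/mol to 10.5 kcal/mol: by -6.4 kcal/mol. The median move among 74 steps of its class computed alike is -5.5 kcal/mol; eight of ten are found in the span from -6.6 kcal/mol to -4.8 kcal/mol: this step lies inside that span. On a next step computed alike the B3LYP/def2-SVP barrier and the class's median together estimate the barrier that B3LYP-D3(BJ)/def2-SVP would give, allowance 1.1 kcal/mol: of the steps counted, eight of ten or more bear that out. Before anything is added, this step's two barriers stand 6.4 kcal/mol apart; once the median is added the distance is 0.9 kcal/mol (the sum: 11.4 kcal/mol): within the allowance. None of the 74 steps counted is this step.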